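`C[C:6](C)=[S+:1][O-:7].O=[N+]([O-])c1ccc([C:3]#[CH:8])cc1>>C[C:6]1(C)[S:1][O:7][C:3](c2ccc([N+](=O)[O-])cc2)=[CH:8]1`

`C[C:6](C)=[S+:1][O-:7].C[Si](C)(C)C[C:3]#[CH:8]>>C[Si](C)(C)C[C:3]1=[CH:8][C:6](C)(C)[S:1][O:7]1`

The pair shown is made of two reactions of a single class: each time, from left to right as drawn, a 1,3-dipolar cycloaddition of a sulfine (a thiocarbonyl oxide) to an alkyne.

The single change between the two structures is the group on C3: the 4-nitrophenyl member has a 4-nitrophenyl ring there, the (trimethylsilyl)methyl member a (trimethylsilyl)methyl group. On the left-hand side of each reaction stand two separate molecules. One is the sulfine common to both members, with two methyl groups on C6, a double bond C6-S1, and O7 on S1; S1 bears a positive formal charge and O7 a negative one. The other is a terminal alkyne, with the triple bond C8-C3, a hydrogen on C8 and the varied group on C3. On the right-hand side stands one neutral molecule, a five-membered ring running C6, S1, O7, C3, C8 and back to C6. Two bonds are new there, C6-C8 and O7-C3. C6-S1 is a single bond on this side, and C8-C3 a double bond; no bond between two labelled atoms is gone altogether. The varied group stands directly on C3, an atom whose bonds change, on both sides of the arrow: on an alkyne carbon on the left-hand side, on the ring carbon bonded to O7 on the right-hand side. In the 4-nitrophenyl member a ring carbon is the attached atom, and the nitro group lies further off, at the ring position opposite. In the (trimethylsilyl)methyl member a methylene carbon is the attached atom, and the silicon stands one atom further off.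

Neither the level nor the medium changes: each number is a reaction energy at B3LYP-D3(BJ)/def2-SVP in the gas phase; the structures of reactants and products were optimised once, at B3LYP-D3(BJ)/def2-SVP, and their harmonic frequencies come from that level too; both reaction energies are defined alike: the difference between the separate, relaxed molecules of the two sides, with the left-hand side subtracted; lower means more negative or less positive, and a lower member is named only where the two differ by more than 1.0 kcal/mol; each free energy is that of ideal gases at 1 atm and 298.15 K; two molecules end as one in both reactions: translation and rotation are given up for vibration, a loss of entropy that the free energy counts and the electronic energy does not.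

The 4-nitrophenyl member has a reaction energy of -60.3 kcal/mol in electronic energy, the (trimethylsilyl)methyl member one of -60.7 kcal/mol; with a difference of 0.4 kcal/mol no lower member is named.

In free energy, -44.5 kcal/mol is computed as the reaction energy of the 4-nitrophenyl member, -43.3 kcal/mol as that of the (trimethylsilyl)methyl member, so that the 4-nitrophenyl member lies 1.2 kcal/mol lower.

The difference, the (trimethylsilyl)methyl member's reaction energy less the 4-nitrophenyl member's, is what a formal exchange would cost or give: the (trimethylsilyl)methyl member's reaction forwards together with the 4-nitrophenyl member's backwards.

The 4-nitrophenyl member's reaction energy shifts by +15.8 kcal/mol between electronic energy and free energy; the (trimethylsilyl)methyl member's shifts by +17.4 kcal/mol; the difference was -0.4 kcal/mol and becomes +1.2 kcal/mol: a change of 1.6 kcal/mol.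

The count for this class covers 566 pairs built from 461 reactions: 0.6 kcal/mol is the median size of a difference's change, 17.2 kcal/mol that of a reaction energy's shift; in eight pairs out of ten the change is 1.0 kcal/mol or less; a lower member can be named in electronic energy in 435 pairs: in free energy the same member is lower in 403, the other in none, and the call is too close in 32; this pair is one of the pairs counted for the class.

If a further pair from the class is to be judged, carry the difference in electronic energy over unchanged; eight times out of ten the difference in free energy lies within 1.0 kcal/mol of that; the ranking is kept in 403 of 435 ranked pairs; single reaction energies are shifted at least twice as much, 17.2 kcal/mol against 0.6 kcal/mol in the median; the counts compare one setting with the other and give no verdict on the harmonic treatment.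

Carried over unchanged, this pair's difference would be off by 1.6 kcal/mol, outside the 1.0 kcal/mol allowed; and a ranking is possible in free energy (the 4-nitrophenyl member lower) but not in electronic energy.

How often such an estimate holds was counted on some computed cases of the class; for further cases it may hold less often.

The def2-SVP basis is too small for the bonds of oxidised sulfur. B3LYP-D3(BJ)/def2-SVP puts the electronic reaction energies too low: on the same geometries ωB97M-V/def2-TZVP gives -49.0 kcal/mol for the 4-nitrophenyl member and -49.2 kcal/mol for the (trimethylsilyl)methyl member.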